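The bonds that have to be made and broken can be read from the cyclopropyl member as drawn: `C[N+:5](=[CH2:2])[C-:3](C(F)(F)F)[C:4](C1CC1)=[O:6]>>C[N:5]1[CH2:2][O:6][C:4](C2CC2)=[C:3]1C(F)(F)F`. Exactly one new bond has to appear, C2-O6, between the methylene carbon at one end of the chain and the carbonyl oxygen at the other. Nothing has to break outright: every pair of atoms bonded in the reactant is still bonded in the product. What else changes lies along the chain. N5-C2 drops to a single bond. C4-O6 drops to a single bond. C3-C4 rises to a double bond. The reactant carries a formal plus charge on N5 and a formal minus charge on C3, and the product carries neither. The chain runs C2, N5, C3, C4, O6, and C2-O6 closes it. The product, `CN1COC(C2CC2)=C1C(F)(F)F`, contains a five-membered ring with one nitrogen and one oxygen in it.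

Every member shares that chain, with a methyl group on N5 and a trifluoromethyl group on C3. What has to be known next is what differs, and where it sits. One position varies: the group on C4, the carbon that carries O6. That group stands directly on a reacting atom, yet it stays outside the ring that closes.

As drawn, the twelve members fall into four sets. Three have an open alkyl group on C4: the methyl member, `[CH2:2]=[N+:5](C)[C-:3]([C:4](C)=[O:6])C(F)(F)F`, the propyl member and the isopropyl member. Three have a ring of carbon atoms joined to C4 through one of its carbons: the cyclopropyl, cyclobutyl and cyclopentyl members. Four have a methylene carbon on C4 that bears a further group. In the methoxymethyl and acetoxymethyl members that group is attached through oxygen; in the (methoxycarbonyl)methyl member it is an ester group, and in the cyanomethyl member, `[CH2:2]=[N+:5](C)[C-:3]([C:4](=[O:6])CC#N)C(F)(F)F`, a cyano group. Two have fluorine on the carbon joined to C4: the difluoromethyl member and the trifluoromethyl member, `[CH2:2]=[N+:5](C)[C-:3]([C:4](=[O:6])C(F)(F)F)C(F)(F)F`, where the same group stands on both C3 and C4.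

Two questions stay open, and the drawings answer neither. How high is the climb to the saddle point in each member? And which other quantity changes from member to member along with that climb?

Energies enter now, on one convention: the setting, unless another is named: electronic energy, ωB97M-V/def2-TZVP//B3LYP-D3(BJ)/def2-SVP, the gas phase, with a barrier measured from the reactant at its lowest located minimum.

A careful reader starts with the two ends of the path, since those are the minima that anchor everything else, and asks what the ring closure yields in each member. In rising order of the reaction energy in electronic energy between the reactant and the product, each at its lowest located minimum at ωB97M-V/def2-TZVP//B3LYP-D3(BJ)/def2-SVP in the gas phase: the cyclopentyl member, -17.7 kcal/mol, and the isopropyl member, -17.7 kcal/mol, and the methyl member, -17.7 kcal/mol, and the cyclobutyl member, -17.5 kcal/mol, and the propyl member, -17.5 kcal/mol, and the cyclopropyl member, -16.7 kcal/mol, about the same; the acetoxymethyl member, -15.6 kcal/mol, and the methoxymethyl member, -15.4 kcal/mol, and the (methoxycarbonyl)methyl member, -14.8 kcal/mol, about the same; the cyanomethyl member, -13.6 kcal/mol, and the difluoromethyl member, -13.5 kcal/mol, and the trifluoromethyl member, -13.1 kcal/mol, about the same.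

Those are twelve values to set against the climb. Is there a relation between them and the barrier, or only a scatter of points? Across the series the barrier in electronic energy above the reactant at its lowest located minimum at ωB97M-V/def2-TZVP//B3LYP-D3(BJ)/def2-SVP in the gas phase goes up as the reaction energy in electronic energy between the reactant and the product, each at its lowest located minimum at ωB97M-V/def2-TZVP//B3LYP-D3(BJ)/def2-SVP in the gas phase goes up. How tight is that relation, once it is written as a straight line? A line through the 12 members gives the barrier in electronic energy above the reactant at its lowest located minimum at ωB97M-V/def2-TZVP//B3LYP-D3(BJ)/def2-SVP in the gas phase a slope of 0.3 kcal/mol per kcal/mol against the reaction energy in electronic energy between the reactant and the product, each at its lowest located minimum at ωB97M-V/def2-TZVP//B3LYP-D3(BJ)/def2-SVP in the gas phase, with r squared 0.73 and a scatter of 0.4 kcal/mol.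

A sceptic stops here. A line drawn through all its points has already seen every value it is then judged on. The honest test takes one member out of the set and asks the line to place it unaided. The member taken out is the trifluoromethyl one, whose reaction energy stands at the greatest distance from the mean of the twelve. A line against the reaction energy in electronic energy between the reactant and the product, each at its lowest located minimum at ωB97M-V/def2-TZVP//B3LYP-D3(BJ)/def2-SVP in the gas phase that was fitted without the trifluoromethyl member puts the barrier in electronic energy above the reactant at its lowest located minimum at ωB97M-V/def2-TZVP//B3LYP-D3(BJ)/def2-SVP in the gas phase of that member at 2.9 kcal/mol, which came out 0.3 kcal/mol too low.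

Now the barriers themselves have to be brought in, set by set, with the test member among them. For the two groups with fluorine on the carbon next to C4, the barrier in electronic energy above the reactant at its lowest located minimum at ωB97M-V/def2-TZVP//B3LYP-D3(BJ)/def2-SVP in the gas phase for the difluoromethyl member, 3.2 kcal/mol, and that for the trifluoromethyl member, 3.3 kcal/mol, are about the same. Next come two of the open alkyl groups, where the barrier in electronic energy above the reactant at its lowest located minimum at ωB97M-V/def2-TZVP//B3LYP-D3(BJ)/def2-SVP in the gas phase for the propyl member, 1.3 kcal/mol, and that for the isopropyl member, 1.4 kcal/mol, are about the same. The third of that set, with the methyl group on C4, comes out with a barrier for the methyl member of 1.9 kcal/mol in electronic energy above the reactant at its lowest located minimum at ωB97M-V/def2-TZVP//B3LYP-D3(BJ)/def2-SVP in the gas phase. Among the rings of carbon, the barrier in electronic energy above the reactant at its lowest located minimum at ωB97M-V/def2-TZVP//B3LYP-D3(BJ)/def2-SVP in the gas phase for the cyclopropyl member, 1.5 kcal/mol, and that for the cyclobutyl member, 1.8 kcal/mol, are about the same. The cyclopentyl member enters beside a member from another set, and there the barrier in electronic energy above the reactant at its lowest located minimum at ωB97M-V/def2-TZVP//B3LYP-D3(BJ)/def2-SVP in the gas phase for the cyanomethyl member, 3.2 kcal/mol, is higher than that for the cyclopentyl member, 1.7 kcal/mol. Two of the groups that bear a further function on the methylene carbon stand side by side: the barrier in electronic energy above the reactant at its lowest located minimum at ωB97M-V/def2-TZVP//B3LYP-D3(BJ)/def2-SVP in the gas phase for the (methoxycarbonyl)methyl member, 1.6 kcal/mol, and that for the acetoxymethyl member, 1.6 kcal/mol, are about the same. That leaves one member, for which the calculation has a barrier for the methoxymethyl member of 2.4 kcal/mol in electronic energy above the reactant at its lowest located minimum at ωB97M-V/def2-TZVP//B3LYP-D3(BJ)/def2-SVP in the gas phase. The twelve barriers together span a range of 2.0 kcal/mol between the lowest and the highest value of the barrier in electronic energy above the reactant at its lowest located minimum at ωB97M-V/def2-TZVP//B3LYP-D3(BJ)/def2-SVP in the gas phase in the series.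

What has to be known about the saddle point itself? Terms come first for what follows: charges are IAO charges and bond orders are Wiberg bond orders in the IAO basis, at B3LYP-D3(BJ)/def2-SVP. Where on the path does the saddle point stand in these members? The transition state is early in all twelve members.

What do the two atoms of the new bond carry at that point? A single charge answers nothing, and members from different sets are the contrast to look at. For the oxygen end, the optimised structures show O6 with a charge of -0.47 e at the transition state of the cyclopropyl member, O6 with a charge of -0.44 e at the transition state of the cyanomethyl member and O6 with a charge of -0.43 e at the transition state of the trifluoromethyl member. For the carbon end, the same structures show C2 with a charge of -0.03 e at the transition state of the cyclopropyl member, C2 with a charge of -0.01 e at the transition state of the cyanomethyl member and C2 with a charge of -0.01 e at the transition state of the trifluoromethyl member.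

Does the reaction energy go along with the barrier here?

Among the twelve members, in every pair that differs in both, the lower barrier in electronic energy above the reactant at its lowest located minimum at ωB97M-V/def2-TZVP//B3LYP-D3(BJ)/def2-SVP in the gas phase goes with the lower reaction energy between the reactant and the product, each at its lowest located minimum.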